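I look at the drawing before anything else: `CCC[N:6]1[C:4](=[O:10])[C:9](=[O:2])[CH:7]=[C:1]1c1ccccc1>>CCC/[N:6]=[C:1](\c1ccccc1)[CH:7]=[C:9]=[O:2].[C-:4]#[O+:10]`. The ring has five atoms: N6, C4, C9, C7 and C1. N6 carries a propyl group. C4 is a carbonyl carbon bearing O10, and it is bonded to N6 and C9. C9 is a carbonyl carbon too, bearing O2. C7 bears one hydrogen and is double-bonded to C1. C1 carries the phenyl group and is bonded to N6.

Now I commit to the bond changes. N6-C4 and C4-C9 break, so C4 leaves with O10 as carbon monoxide. N6-C1 rises to a double bond. C7-C1 drops to a single bond. C9-C7 rises to a double bond, and C4-O10 rises to a triple bond.

The step drawn here, read from left to right, is a loss of carbon monoxide from a pyrrole-2,3-dione to an imidoylketene.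

What would one expect from these structures? The forecaster reasoned that carbon monoxide would pay back part of the cost of the two broken bonds. It reasoned that the ring would give up the stabilisation of its cyclic amide. The products should then lie above the reactant in electronic energy. Conjugation in the forming ketene should temper the climb.

Now I need energies: the level is ωB97M-V/def2-TZVP//B3LYP-D3(BJ)/def2-SVP in the gas phase and the energies are given in electronic energy, unless something else is named; a barrier is counted from the reactant at its lowest located minimum. The calculation places the saddle point at a barrier of 44.7 kcal/mol in electronic energy above the reactant at its lowest located minimum at ωB97M-V/def2-TZVP//B3LYP-D3(BJ)/def2-SVP in the gas phase. On the climb itself, the blind forecast of 34.0 kcal/mol for the barrier in electronic energy above the reactant at its lowest located minimum at ωB97M-V/def2-TZVP//B3LYP-D3(BJ)/def2-SVP in the gas phase came out 10.7 kcal/mol too low.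

Where do I count from? The path has its own reactant end, and that minimum is a second starting point. The same saddle point also carries a barrier of 44.4 kcal/mol in electronic energy above the minimum at the reactant end of the path at ωB97M-V/def2-TZVP//B3LYP-D3(BJ)/def2-SVP in the gas phase.

What does the method do to the number? I hold the structures still and swap the energy method.

With the saddle point and the minima on both sides kept as optimised at B3LYP-D3(BJ)/def2-SVP, the barrier in electronic energy above the reactant at its lowest located minimum in the gas phase comes to 46.4 kcal/mol at B3LYP-D3(BJ)/def2-SVP, 54.0 kcal/mol at PBE0-D3(BJ)/def2-SVP, 48.0 kcal/mol at ωB97X-D/6-311+G(d,p), 52.4 kcal/mol at ωB97X-D/def2-SVP and 44.7 kcal/mol at ωB97M-V/def2-TZVP.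

I take the shifts one at a time. Going from B3LYP-D3(BJ)/def2-SVP to PBE0-D3(BJ)/def2-SVP//B3LYP-D3(BJ)/def2-SVP, in electronic energy in the gas phase, raises the barrier, counted from the reactant at its lowest located minimum, by 7.6 kcal/mol. Next, going from B3LYP-D3(BJ)/def2-SVP to ωB97X-D/def2-SVP//B3LYP-D3(BJ)/def2-SVP, in electronic energy in the gas phase, raises the barrier, counted from the reactant at its lowest located minimum, by 6.0 kcal/mol. Then, with the bigger basis, going from B3LYP-D3(BJ)/def2-SVP to ωB97X-D/6-311+G(d,p)//B3LYP-D3(BJ)/def2-SVP, in electronic energy in the gas phase, raises the barrier, counted from the reactant at its lowest located minimum, by 1.6 kcal/mol.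

Last I bring in continuum media. Going from the gas phase to a conductor-like polarizable continuum model of toluene at B3LYP-D3(BJ)/def2-SVP, in electronic energy, raises the barrier, counted from the reactant at its lowest located minimum, by 2.8 kcal/mol. The second model of that solvent follows: going from the gas phase to the SMD (solvation model based on density) continuum model of toluene at B3LYP-D3(BJ)/def2-SVP, in electronic energy, raises the barrier, counted from the reactant at its lowest located minimum, by 4.3 kcal/mol. For the other solvent, going from the gas phase to a conductor-like polarizable continuum model of acetonitrile at B3LYP-D3(BJ)/def2-SVP, in electronic energy, raises the barrier, counted from the reactant at its lowest located minimum, by 5.3 kcal/mol. Its second model completes the set: going from the gas phase to the SMD (solvation model based on density) continuum model of acetonitrile at B3LYP-D3(BJ)/def2-SVP, in electronic energy, raises the barrier, counted from the reactant at its lowest located minimum, by 6.8 kcal/mol.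

Where does the step lead? The geometry's own method reports a reaction energy in electronic energy between the minima at the two ends of the path at B3LYP-D3(BJ)/def2-SVP in the gas phase that comes to 38.0 kcal/mol. The home method reports a reaction energy in electronic energy between the minima at the two ends of the path at ωB97M-V/def2-TZVP//B3LYP-D3(BJ)/def2-SVP in the gas phase that comes to 29.4 kcal/mol. The separated fragments show a reaction energy in electronic energy between the separate, relaxed molecules of the two sides at ωB97M-V/def2-TZVP//B3LYP-D3(BJ)/def2-SVP in the gas phase that comes to 31.5 kcal/mol.

The blind forecast of 6.0 kcal/mol for the reaction energy in electronic energy between the separate, relaxed molecules of the two sides at ωB97M-V/def2-TZVP//B3LYP-D3(BJ)/def2-SVP in the gas phase came out 25.5 kcal/mol too low.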